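How high is the barrier of this step, and what does its transition state look like?

Let us begin with what the forecaster could see: the drawn structures and the list of bonds that change. It could see no computed energy, no length and no bond order. The step as drawn runs `CC1(C)[C@@H](C=O)[C@H:5]2[N:2]=[N:6][C@@H:1]1[CH:9]=[N:3]2>>CC1(C)[C@@H](C=O)[CH:5]=[N:3][CH:9]=[CH:1]1.[N:6]#[N:2]`.

As drawn, from left to right, this step is a retro-Diels-Alder loss of dinitrogen from the bicyclic adduct of an azine and an alkene.

Read the reactant slowly. C1 and C5 are the two bridgeheads, and three bridges of two atoms each join them. One bridge is the doubly bonded pair N2 and N6. Another is the doubly bonded pair C9 and N3. The third runs through the quaternary carbon with its two methyl groups and the neighbouring carbon that bears the aldehyde group. C1 is bonded to that quaternary carbon, and C5 is bonded to the carbon with the aldehyde group. Now read the product side. C1-N6 breaks and N2-C5 breaks. C1-C9 rises to a double bond, C5-N3 rises to a double bond, and N3-C9 drops to a single bond. N6-N2 rises to a triple bond in the dinitrogen that leaves. The organic product keeps a six-membered ring with one nitrogen in it.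

From this, the forecaster reasoned that the triple bond of dinitrogen and the two new double bonds would give the step a strong driving force. It argued that such a driving force should put the transition state early. The forecaster thought that the transition state would already enjoy some of the developing conjugation in the ring. It concluded that this would keep the barrier down. For the two breaking bonds, it expected both to stretch at once. The forecaster reasoned that the lone pair on N3 could support C5 as N2-C5 loosened. It thought that C1 would get no such help from the quaternary carbon or from C9. N2-C5 was therefore expected to stretch somewhat further than C1-N6 at the saddle point.

Now to the calculation. For all that comes next, energies are given in enthalpy at ωB97M-V/def2-TZVP//B3LYP-D3(BJ)/def2-SVP in the gas phase, unless something else is named, and a barrier is counted from the minimum at the reactant end of the path. The path ends at the products with a reaction energy in enthalpy between the minima at the two ends of the path at ωB97M-V/def2-TZVP//B3LYP-D3(BJ)/def2-SVP in the gas phase that comes to -37.1 kcal/mol.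

How high is the climb on the way there? The calculation gives a 10.7 kcal/mol barrier in enthalpy above the minimum at the reactant end of the path at ωB97M-V/def2-TZVP//B3LYP-D3(BJ)/def2-SVP in the gas phase. The blind forecast of 22.0 kcal/mol for the barrier in enthalpy above the minimum at the reactant end of the path at ωB97M-V/def2-TZVP//B3LYP-D3(BJ)/def2-SVP in the gas phase was 11.3 kcal/mol too high.

Take the breaking bonds one at a time. The path opens with C1-N6 measuring 1.50 Å at the reactant end of the path and arrives at C1-N6 measuring 1.86 Å at the transition state. The forecast of 2.10 Å for C1-N6 was 0.24 Å too long.

At the other bridgehead, the optimised structures have N2-C5 measuring 1.51 Å at the reactant end of the path and then N2-C5 measuring 1.83 Å at the transition state. The forecast of 2.20 Å for N2-C5 was 0.37 Å too long.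

Next comes the look of the transition state, and the bond orders are of Wiberg's kind, in the IAO basis and the charges are IAO charges, at B3LYP-D3(BJ)/def2-SVP. The two breaking bonds stand at a C1-N6 bond order of 0.55 at the transition state and an N2-C5 bond order of 0.56. Around the ring, the same structure has a C1-C9 bond order of 1.26, a C5-N3 bond order of 1.29 and an N3-C9 bond order of 1.56. The departing pair of nitrogens has an N6-N2 bond order of 2.35.

The path runs in one stage, and along the path C1-N6 and N2-C5 change together. In numbers, C1-N6 has made 41% of its change in bond order at the transition state, and N2-C5 has made 40% of its change in bond order. C1-N6 and N2-C5 are about equally far along at the transition state. The two breaking bonds have made 41% of their change in bond order on average at the transition state. The blind forecast that the transition state would be early does not hold: the transition state is central.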